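How high is the barrier of the step below, and how far does its number differ from one level of theory to another?

The step as drawn is `CO[C@H:4]([CH:2]=[CH2:9])[CH2:1][C:7](F)=[CH2:3]>>CO/[CH:4]=[CH:2]/[CH2:9][CH2:3][C:7](F)=[CH2:1]`. On the left, C4 carries the methoxy group and a vinyl group made of C2 and C9. Next to C4 stands C1, a methylene carbon, and C1 is joined to C7, which carries the fluorine atom and the methylene end C3. Reading across to the right, C9-C3 forms and C4-C1 breaks. C2-C4 rises to a double bond and C1-C7 rises to a double bond, while C9-C2 drops to a single bond and C7-C3 drops to a single bond. In the product the methoxy group therefore sits on a double bond between C4 and C2, C9 and C3 are two joined methylene carbons, and C7 keeps its fluorine atom with C1 as the new methylene end. The step drawn here, read from left to right, is a Cope rearrangement.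

The saddle point and the minima on both sides were optimised at B3LYP-D3(BJ)/def2-SVP, and every other level is a single point on those geometries. At the saddle point the reacting atoms form a ring of six atoms, in a chair shape. What barrier does the geometry's own level give? What do the three single points give for the same saddle point? And how far does each of them stand from the first number?

The setting, unless another is named: electronic energy, B3LYP-D3(BJ)/def2-SVP, the gas phase, with a barrier measured from the reactant at its lowest located minimum. The calculation arrives at a barrier of 32.1 kcal/mol in electronic energy above the reactant at its lowest located minimum at B3LYP-D3(BJ)/def2-SVP in the gas phase. A first single point, with another basis set, yields a barrier of 32.0 kcal/mol in electronic energy above the reactant at its lowest located minimum at B3LYP-D3(BJ)/6-31G(d)//B3LYP-D3(BJ)/def2-SVP in the gas phase. A second one brings a barrier of 32.1 kcal/mol in electronic energy above the reactant at its lowest located minimum at B3LYP-D3(BJ)/def2-TZVP//B3LYP-D3(BJ)/def2-SVP in the gas phase. The third single point, with another functional and another basis set, comes to a barrier of 38.4 kcal/mol in electronic energy above the reactant at its lowest located minimum at ωB97X-D/6-311+G(d,p)//B3LYP-D3(BJ)/def2-SVP in the gas phase.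

What separates the two ends of the step, taken in the same order? The geometry's own level returns a reaction energy of -5.0 kcal/mol in electronic energy between the reactant and the product, each at its lowest located minimum at B3LYP-D3(BJ)/def2-SVP in the gas phase. Next comes a reaction energy of -4.4 kcal/mol in electronic energy between the reactant and the product, each at its lowest located minimum at B3LYP-D3(BJ)/6-31G(d)//B3LYP-D3(BJ)/def2-SVP in the gas phase. Then stands a reaction energy of -4.1 kcal/mol in electronic energy between the reactant and the product, each at its lowest located minimum at B3LYP-D3(BJ)/def2-TZVP//B3LYP-D3(BJ)/def2-SVP in the gas phase. The third single point yields a reaction energy of -3.9 kcal/mol in electronic energy between the reactant and the product, each at its lowest located minimum at ωB97X-D/6-311+G(d,p)//B3LYP-D3(BJ)/def2-SVP in the gas phase.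

Now the shifts of the barrier, level by level. With B3LYP-D3(BJ)/def2-SVP as the reference, B3LYP-D3(BJ)/6-31G(d)//B3LYP-D3(BJ)/def2-SVP moves the barrier, counted from the reactant at its lowest located minimum, by no more than 0.1 kcal/mol, in electronic energy in the gas phase: the two values count as about the same. Next, from B3LYP-D3(BJ)/def2-SVP to B3LYP-D3(BJ)/def2-TZVP//B3LYP-D3(BJ)/def2-SVP the barrier, counted from the reactant at its lowest located minimum, moves by 0.0 kcal/mol: the two values count as about the same; both barriers are in electronic energy in the gas phase. Finally, with B3LYP-D3(BJ)/def2-SVP as the reference, ωB97X-D/6-311+G(d,p)//B3LYP-D3(BJ)/def2-SVP gives a barrier, counted from the reactant at its lowest located minimum, that is 6.3 kcal/mol higher, in electronic energy in the gas phase.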